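`CC(C)/[CH:1]=[S+:7]/[O-:6].CS/[CH:4]=[CH:2]/C`

Note to self: the ring to watch has five atoms, C1, S7, O6, C2 and C4, and the step as drawn is `CC(C)/[CH:1]=[S+:7]/[O-:6].CS/[CH:4]=[CH:2]/C>>CS[C@H:4]1[C@H:1](C(C)C)[S:7][O:6][C@@H:2]1C`. As drawn, from left to right, this step is a 1,3-dipolar cycloaddition of a sulfine (a thiocarbonyl oxide) to an alkene. This sulfine has two forms, and this step starts from the one with the larger group on carbon across from the oxygen; its barrier and reaction energy count from that form alone. Partner A is `CC(C)/[CH:1]=[S+:7]/[O-:6]`, which bears C1, O6 and S7, and partner B is `C/[CH:2]=[CH:4]/SC`, which bears C2 and C4.

Reading the drawing, C1-C4 and O6-C2 are the two new bonds, and they close that ring. C1-S7 drops to a single bond, and C4-C2 drops to a single bond as well. The isopropyl group stands on C1, the methylthio group on C4 and the methyl group on C2. Open questions: how long are the new bonds at the saddle point, how far has each come, which partner gives electrons, how high is the climb, and where does the step end?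

The calculation has the transition state as endo, with methyl as the reference group, and it carries a single imaginary frequency of 427i cm-1. The path runs in one stage. The optimised structure has lengths of 2.20 Å for C1-C4 and 2.19 Å for O6-C2 at the transition state. For scale, the ring closes with a C1-C4 distance of 1.53 Å at the product end of the path and an O6-C2 distance of 1.44 Å.

Next, how far each bond has come. The charges are IAO charges and the bond orders are of Wiberg's kind, in the IAO basis, at B3LYP-D3(BJ)/def2-SVP. In bond orders, the bond order of O6-C2 at the transition state, 0.31, is smaller than that of C1-C4, 0.40. The remaining ring bonds show a bond order of 1.29 for C1-S7 at the transition state, a bond order of 1.46 for C4-C2 and a bond order of 1.12 for S7-O6. On average the two forming bonds stand at 37% of their change in bond order, and the saddle point is early.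

Which partner gives electrons? For the orbitals, the gap from the HOMO of partner A to the LUMO of partner B at B3LYP-D3(BJ)/def2-SVP, 7.2 eV, is larger than the gap from the HOMO of partner B to the LUMO of partner A at B3LYP-D3(BJ)/def2-SVP, 3.7 eV. Partner B has given up 0.13 e of charge at the transition state, and partner A has taken up 0.13 e of charge at the transition state.

Now the height of the climb. Unless something else is named, barriers are counted from the complex of the two partners and given in free energy (harmonic, 1 atm), in the gas phase, at ωB97M-V/def2-TZVP//B3LYP-D3(BJ)/def2-SVP. Computed, the climb comes out as a 29.0 kcal/mol barrier at ωB97M-V/def2-TZVP//B3LYP-D3(BJ)/def2-SVP in the gas phase, in free energy (harmonic, 1 atm), above the complex of the two partners. The computed end of the step is a -22.2 kcal/mol reaction energy at ωB97M-V/def2-TZVP//B3LYP-D3(BJ)/def2-SVP in the gas phase, in free energy (harmonic, 1 atm), between the minima at the two ends of the path.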